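What could the forecaster see? It could see the drawn structures and which bonds change. It could see no barrier and no length. The structures come first, then, and they are all that anyone has at this stage: `CC(C)(C)O[C@@:7](Oc1ccccc1)([N@@H+:4](CC(F)=C1CCCCC1)Cc1ccccc1)[O-:11].[nH:2]1[c:5](=[O:6])cccc1>>c1cc(O[C@@:7]([N:4](Cc2ccccc2)CC(F)=C2CCCCC2)(OC(C)(C)C)[OH:11])ccc1.[c:5]1([n:2]cccc1)[OH:6]`. On the left, C7 carries a tert-butoxy group, a phenoxy group, the negatively charged O11 and the positively charged N4. N4 bears H4, a benzyl group and the chain with the fluorinated alkene. In the pyridone, H2 sits on the ring nitrogen N2, and O6 sits on C5. On the right, O11-H2 and H4-O6 are new bonds; N4-H4 and N2-H2 are lost. The change drawn is a proton relay through 2-pyridone that turns a zwitterionic tetrahedral adduct into the neutral form.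

What would someone reason from this alone? The forecaster reasoned that quenching the unscreened charges of the substrate would release a great deal of energy. It reasoned that the pyridone would bind the substrate at both ends. It expected little heavy-atom motion beyond a slight tightening of the ring. The forecaster judged the main cost to be the partial loss of those contacts. From this the forecaster inferred a figure for the barrier. The forecaster mistakenly judged O11 to be a far stronger base than the deprotonated N2, though O11, with an ammonium nitrogen and two more oxygens on its carbon, is the weaker base of the two. It expected H2 to sit near the midpoint between them, slightly past it toward O11. That should leave N2-H2 stretched and O11-H2 short.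

Before any figure can be trusted, what stands behind it has to be known. Both energies and geometries rest on a neural network potential named OrbMol v2. Barriers start from the minimum at the start of the path, in gas-phase electronic energy, unless noted; at the start of the path the molecules form one complex.

How high is the step? The calculation yields a barrier that comes to 6.6 kcal/mol. The blind forecast of 3.0 kcal/mol for the barrier proved 3.6 kcal/mol too low. The path was traced from one initial conformer.

Where does H2 stand at the transition state? On the oxygen side, the computed structures have an O11-H2 length of 1.00 Å at the path's end and an O11-H2 distance of 1.09 Å at the saddle point. The guess of 1.20 Å for O11-H2 came out 0.11 Å too long.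

A distance alone leaves open how much bonding is present, and that calls for a measure. The bond orders are Wiberg values, from GFN2-xTB. On that measure the saddle point has O11-H2 with a bond order of 0.60 at the saddle.

Now H4, the other hydrogen that changes partners. What are its distances from N4? The two structures give N4-H4 measuring 1.05 Å at the path's reactant end and an N4-H4 distance of 1.14 Å at the transition state. On the oxygen side of the pyridone there is an H4-O6 distance of 1.41 Å in the transition state, beside H4-O6 at 0.99 Å at the end of the path. H4-O6 at the saddle point, 1.41 Å, is longer than O11-H2, 1.09 Å. The optimised structure carries N4-H4 with a bond order of 0.64 in the transition state and H4-O6 with a bond order of 0.25.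

What of the heavy atoms around the two hydrogens? The same structure holds C7-O11 with a bond order of 1.10 and O6-C5 with a bond order of 1.36.

One bond remains to be checked, N2-H2. Its bonding at the saddle point stands as N2-H2 with a bond order of 0.26. Its two distances are an N2-H2 distance of 1.04 Å in the path's first minimum and an N2-H2 distance of 1.45 Å at the saddle point. The guess of 1.28 Å for N2-H2 was 0.17 Å too short. The potential imitates ωB97M-V in def2-TZVPD. One shift fitted to DFT on similar steps lowered the energy of the saddle point by three tenths of a kcal/mol.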